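`[CH3:1][OH:7].C/[N:5]=[CH:3]/c1ccoc1`

What barrier does this step have under two kinds of calculation, and what do I allow for on a next step of its class?

Let us start with what sits at the reacting atoms as drawn. A methyl group sits on N5 of the imine, and C3, the other end of the double bond, bears one hydrogen and a furan ring, joined through a ring carbon once removed from the ring oxygen; the alcohol is methanol, whose C1 bears three hydrogens and the hydroxyl oxygen O7: `[CH3:1][OH:7].C/[N:5]=[CH:3]/c1ccoc1>>[CH2:1]=[O:7].C[NH:5][CH2:3]c1ccoc1`. The step drawn here, read from left to right, is an uncatalysed transfer of two hydrogens from an alcohol to an imine.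

Take the alcohol, `[CH3:1][OH:7]`, to begin with. Of the three hydrogens on C1, the one that moves is called H1; the other two go unnamed. The hydrogen on O7 is H7. The partner, `C/[N:5]=[CH:3]/c1ccoc1`, holds the carbon-nitrogen double bond C3-N5. Its furan is a five-membered ring holding one oxygen. No bond of the furan ring or of the methyl group on N5 changes in this step, and neither side carries a formal charge.

Two bonds break: H1-C1 on the carbon of methanol and O7-H7 on its oxygen. Two bonds form, H1-C3 and H7-N5, and each of them places a hydrogen on the imine: H1 on its carbon, H7 on its nitrogen. In the product formaldehyde, `[CH2:1]=[O:7]`, C1-O7 rises to a double bond, and C1 keeps its two unnamed hydrogens. In the secondary amine, `C[NH:5][CH2:3]c1ccoc1`, C3-N5 drops to a single bond, C3 now bears the former H1 beside its own hydrogen and the furan ring, and N5 bears the former H7 beside its methyl group.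

On geometries from B3LYP-D3(BJ)/def2-SVP throughout: electronic energies in the gas phase, with barriers from the separated molecules. -0.4 kcal/mol: by so much this step's barrier moves from M06-2X/def2-TZVP, 32.1 kcal/mol, to ωB97M-V/def2-TZVP, 31.7 kcal/mol. Eight of ten of the 92 steps of its class computed alike show a move between -0.6 kcal/mol and +0.2 kcal/mol, with a median of -0.2 kcal/mol: this step lies inside that span. The class's median move, -0.2 kcal/mol, is small: what counts on a next step of this class computed alike is the allowance: the barrier at M06-2X/def2-TZVP with the median added came within 0.4 kcal/mol of the barrier at ωB97M-V/def2-TZVP in eight of ten or more of these steps. On this step itself 32.1 kcal/mol with the median added gives 31.9 kcal/mol, 0.2 kcal/mol from the 31.7 kcal/mol at ωB97M-V/def2-TZVP: within that allowance; without the median added the miss is 0.4 kcal/mol; this step is itself among the 92 steps counted.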